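`C=C[C:3]([CH:7]=[CH2:8])=[O:2].CC(C)O[CH:4]=[CH2:9]`

Notes to self on this step, for later. First, what sits on the reacting atoms as drawn. C3 carries the carbonyl oxygen O2 and two vinyl groups, and one of these is C7 with its methylene end C8. The other vinyl group stays as drawn. In the ether partner, C4 carries the isopropoxy group and is double-bonded to the methylene carbon C9.

The whole step as drawn: `C=C[C:3]([CH:7]=[CH2:8])=[O:2].CC(C)O[CH:4]=[CH2:9]>>C=C[C:3]1=[CH:7][CH2:8][CH2:9][C@@H:4](OC(C)C)[O:2]1`.

As drawn, from left to right, this step is a hetero-Diels-Alder reaction of a heterodiene with an alkene.

Two bonds form: C8-C9 and O2-C4. C3-O2, C8-C7 and C9-C4 each drop to a single bond, and C7-C3 rises to a double bond. The product holds a ring of six atoms: O2, C3, C7, C8, C9 and C4, with the isopropoxy group still on C4.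

The forecaster reasoned that the alkoxy group would make C9 the nucleophilic end of the ether and C4 the end that supports positive charge. It reasoned that O2 would be the nucleophilic end of the heterodiene and C8 its electrophilic end. Bonding should therefore start between C8 and C9, with O2-C4 trailing. The forecaster expected the second bond to close continuously behind the first, so the path should run in one stage with no intermediate. The forecaster judged that the forming carbon-carbon bond would still be long at the saddle point and the oxygen-carbon bond barely engaged, so the transition state should be early. The forecaster judged the barrier from the pairing of a moderately activated heterodiene with a strongly donating enol ether.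

Now the path. Unless the sentence names something else, read every energy as electronic energy at B3LYP-D3(BJ)/def2-SVP in the gas phase and every barrier as measured from the complex of the two partners. Bond orders are Wiberg bond orders in the IAO basis and charges are IAO charges.

Watch C8-C9 and O2-C4 on the climb. 25% into the stretch of the path in which the bonds change, the electronic energy at B3LYP-D3(BJ)/def2-SVP in the gas phase stands at 10.9 kcal/mol above the complex of the two partners; C8-C9 is 2.14 Å long (bond order 0.33), O2-C4 is 2.56 Å long (0.09).

Where does the transition state lie? The transition state lies at 35% of the stretch of the path in which the bonds change.

The climb to that saddle point comes out as a 17.2 kcal/mol barrier at ωB97M-V/def2-TZVP//B3LYP-D3(BJ)/def2-SVP in the gas phase, in electronic energy, above the complex of the two partners. The path itself carries a 12.4 kcal/mol barrier at B3LYP-D3(BJ)/def2-SVP in the gas phase, in electronic energy, above the complex of the two partners. The blind forecast of 18.0 kcal/mol for the barrier in electronic energy above the complex of the two partners at B3LYP-D3(BJ)/def2-SVP in the gas phase proved 5.6 kcal/mol too high.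

Do C8-C9 and O2-C4 change together or one after the other? The blind forecast that C8-C9 would change before O2-C4 along the path holds: along the path O2-C4 lags behind C8-C9. C8-C9 has made half of its change by 35% of the stretch of the path in which the bonds change, and O2-C4 has made half of its change by 69% of that stretch.

How far along is the saddle point? The blind forecast that the transition state would be early holds: early or late is judged here by the bond orders: on average the two forming bonds have come 33% of their way at the transition state (early under 40%, late over 60%), which makes it early; the place on the way, in per cent of the stretch, is a second measure.

And how many stages are there? The blind forecast that the path would run in one stage holds: the path runs in one stage.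

Next stop on the path: C8-C9 and O2-C4 again. 75% into the stretch of the path in which the bonds change, the electronic energy at B3LYP-D3(BJ)/def2-SVP in the gas phase stands at 2.1 kcal/mol below the complex of the two partners; C8-C9 is 1.57 Å long (bond order 0.94), O2-C4 is 1.98 Å long (0.52).

The path goes on beyond the point at 75% of that stretch: the energy there is still 28.1 kcal/mol above the minimum at the product end of the path. In the calculation the step has a reaction energy of -30.2 kcal/mol at B3LYP-D3(BJ)/def2-SVP in the gas phase, in electronic energy, between the minima at the two ends of the path.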